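Look at the groups around the reacting atoms in `COc1ccc([C:4](=[O:3])[SiH3:1])cc1`. C4 is a carbonyl carbon, double-bonded to O3. Its two other neighbours are a benzene ring, which carries a methoxy group in the para position, and the silicon atom Si1, which bears three hydrogens. O3 has no neighbour but C4.

Now you can write the step out: `COc1ccc([C:4](=[O:3])[SiH3:1])cc1>>COc1ccc([C:4][O:3][SiH3:1])cc1`. What has to change? Compare the two sides and you see it at once. The Si1-O3 bond forms and the Si1-C4 bond breaks. C4-O3 drops to a single bond. On the right, C4 has two neighbours, the ring carbon and O3, and the silicon atom sits on O3.

The step drawn here, read from left to right, is a 1,2-shift of silicon from carbon to oxygen in an acylsilane.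

The saddle point and the minima on both sides were optimised at B3LYP-D3(BJ)/def2-SVP. Two other levels, M06-2X/6-311+G(d,p) and ωB97X-D/def2-TZVP, are single points on those geometries. So you have two questions. How high is the barrier at each level? And how much energy lies between the two ends of the step?

For this lecture, barriers are counted from the reactant at its lowest located minimum; unless something else is named they are given in electronic energy, in the gas phase, at B3LYP-D3(BJ)/def2-SVP. What does a change of level do to the barrier? Take the two single-point levels in turn. Going from B3LYP-D3(BJ)/def2-SVP to M06-2X/6-311+G(d,p)//B3LYP-D3(BJ)/def2-SVP, in electronic energy in the gas phase, lowers the barrier, counted from the reactant at its lowest located minimum, by 2.0 kcal/mol. Then comes the other one: going from B3LYP-D3(BJ)/def2-SVP to ωB97X-D/def2-TZVP//B3LYP-D3(BJ)/def2-SVP, in electronic energy in the gas phase, lowers the barrier, counted from the reactant at its lowest located minimum, by 4.0 kcal/mol.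

And the barriers themselves, in the same order of levels? With the saddle point and the minima on both sides kept as optimised at B3LYP-D3(BJ)/def2-SVP, the barrier in electronic energy above the reactant at its lowest located minimum in the gas phase comes to 33.9 kcal/mol at B3LYP-D3(BJ)/def2-SVP, 31.8 kcal/mol at M06-2X/6-311+G(d,p) and 29.9 kcal/mol at ωB97X-D/def2-TZVP.

Now turn to the two ends of the step. You start from the level of the geometry, where the calculation has a reaction energy in electronic energy between the separate, relaxed molecules of the two sides at B3LYP-D3(BJ)/def2-SVP in the gas phase that comes to 32.1 kcal/mol. Next in line stands a reaction energy in electronic energy between the separate, relaxed molecules of the two sides at M06-2X/6-311+G(d,p)//B3LYP-D3(BJ)/def2-SVP in the gas phase that comes to 28.1 kcal/mol. Then comes a reaction energy in electronic energy between the separate, relaxed molecules of the two sides at ωB97X-D/def2-TZVP//B3LYP-D3(BJ)/def2-SVP in the gas phase that comes to 28.9 kcal/mol.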